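The reactant `C=[C:4]=[CH:3][NH:6]/[N:8]=[CH:5]\N` is an open chain. C4 is the central carbon of an allene: it carries a terminal methylene group on one side and C3 on the other. C3 bears one hydrogen and is bonded to N6, an amine nitrogen with one hydrogen of its own. N6 is joined to N8, and N8 is doubly bonded to C5, which carries an amino group and a hydrogen. In the product `C=[C:4]1[CH-:3][NH+:6]=[N:8][C@H:5]1N` the chain has become a ring of five atoms, with the methylene group left outside the ring on C4 and the amino group on a C5 that now has four single bonds. As drawn, C3 ends with a formal negative charge and N6 with a formal positive charge. One bond of the skeleton is new: C5-C4 forms. Around it the drawn double bonds shift. C3-C4 drops to a single bond, C5-N8 drops to a single bond, and N6-N8 rises to a double bond. At the transition state the reacting atoms form a ring of five atoms.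

From the structures alone the forecaster reasoned that a product with separated charges should lie well above the neutral chain when no surroundings stabilise the charges. It reasoned that neither the amino group nor the methylene group would offer much relief. The forecaster concluded that so costly a step should have a late transition state. The barrier was expected to exceed the energy of the product and to pay in addition for bringing allene and imine into a small ring. The forecaster argued that the shifts of the double bonds would be coupled to the one new bond, so that the path should run in a single stage.

Two conventions come first. For the energies, what follows is electronic energy at B3LYP-D3(BJ)/def2-SVP in the gas phase wherever nothing else is named, with each barrier counted from the minimum at the reactant end of the path. For the bonds, the bond orders are of Wiberg's kind, in the IAO basis and the charges are IAO charges.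

The quantity to watch along the path is the distance between C5 and C4, alongside the energy. On the way to the summit, 25% into the stretch of the path in which the bonds change, the electronic energy at B3LYP-D3(BJ)/def2-SVP in the gas phase stands at 46.2 kcal/mol above the minimum at the reactant end of the path; C5-C4 is 2.28 Å long (bond order 0.23). The summit is located next: the transition state comes at 30% of the stretch of the path in which the bonds change. On its position, the blind forecast that the transition state would be late does not hold: judged by how far the bond changes have come, the transition state is early. The energy at that point amounts to a barrier of 46.9 kcal/mol in electronic energy above the minimum at the reactant end of the path at B3LYP-D3(BJ)/def2-SVP in the gas phase. On the same geometries, the second level yields a barrier of 50.6 kcal/mol in electronic energy above the minimum at the reactant end of the path at ωB97M-V/def2-TZVP//B3LYP-D3(BJ)/def2-SVP in the gas phase. Regarding the height, the blind forecast of 32.0 kcal/mol for the barrier in electronic energy above the minimum at the reactant end of the path at B3LYP-D3(BJ)/def2-SVP in the gas phase came out 14.9 kcal/mol too low. The new bond is then followed toward the ring. C5-C4 is half changed at 40% of the stretch of the path in which the bonds change. Close to the product end the ring can be inspected once again: 95% into the stretch of the path in which the bonds change, the electronic energy at B3LYP-D3(BJ)/def2-SVP in the gas phase stands at 12.2 kcal/mol above the minimum at the reactant end of the path; C5-C4 is 1.72 Å long (bond order 0.89). The blind forecast that the path would run in one stage holds: the path runs in one stage.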